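Swap one group on one carbon of a diene, ten times over: what moves along with the barrier?

Let us build the answer from the structures, the way you would at the board. Take the methyl member as your model: `C[C:8]([CH:3]=[CH2:1])=[CH2:7].O=C[C:9](Br)=[CH2:2]>>C[C:8]1=[CH:3][CH2:1][CH2:2][C@@:9](Br)(C=O)[CH2:7]1`. The partner is the same in all ten cases, `O=C[C:9](Br)=[CH2:2]`, with C2 as its methylene end and C9 as the carbon that bears the bromine and the aldehyde group. On the diene, C1 is the end of the vinyl group and C7 is the methylene attached to C8.

What has to happen? Two bonds form, C1-C2 and C7-C9, and they close a ring of six atoms. Nothing breaks. C3-C8 rises to a double bond. C1-C3 drops to a single bond, C8-C7 drops to a single bond, and C2-C9 drops to a single bond. Look at one product to see the result, that of the chloro member: `O=C[C@:9]1(Br)[CH2:7][C:8](Cl)=[CH:3][CH2:1][CH2:2]1`. The chlorine stays on C8, and C9 keeps its bromine and its aldehyde group. In the new ring, C8 is joined to C9 through C7.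

Where, then, does the series vary? In one place: the group on C8. C8 itself takes no new bond. It is a neighbour of C7, which does take one, and C3 separates it from C1, the other diene atom that takes one. The six reacting atoms carry the same labels in every member.

Now sort the ten by the atom that joins the group to C8. Carbon does that job in the cyclopropyl member, `[CH2:1]=[CH:3][C:8](=[CH2:7])C1CC1`, the ethyl member, `[CH2:1]=[CH:3][C:8](=[CH2:7])CC`, the methyl member, `[CH2:1]=[CH:3][C:8](=[CH2:7])C`, and the trifluoromethyl member, `[CH2:1]=[CH:3][C:8](=[CH2:7])C(F)(F)F`. Oxygen does it in the acetoxy member, `[CH2:1]=[CH:3][C:8](=[CH2:7])OC(C)=O`, and the methoxy member, `[CH2:1]=[CH:3][C:8](=[CH2:7])OC`. Sulfur does it in the methylsulfonyl member, `[CH2:1]=[CH:3][C:8](=[CH2:7])S(C)(=O)=O`. In the chloro, fluoro and bromo members, `[CH2:1]=[CH:3][C:8](=[CH2:7])Cl`, `[CH2:1]=[CH:3][C:8](=[CH2:7])F` and `[CH2:1]=[CH:3][C:8](=[CH2:7])Br`, a halogen stands directly on C8. Keep those four groups in mind, as we will walk through them again.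

How high is the climb in each case? One convention covers all the energies from here on: unless something else is named, an energy here is an electronic energy at ωB97M-V/def2-TZVP on geometries from B3LYP-D3(BJ)/def2-SVP in the gas phase, and a barrier is counted from the separated molecules. The calculation lays out the ten, in rising order of the barrier in electronic energy above the separated molecules at ωB97M-V/def2-TZVP//B3LYP-D3(BJ)/def2-SVP in the gas phase: the methylsulfonyl member, 13.2 kcal/mol; the acetoxy member, 14.3 kcal/mol, and the ethyl member, 14.4 kcal/mol, and the cyclopropyl member, 14.7 kcal/mol, and the methyl member, 15.1 kcal/mol, and the trifluoromethyl member, 15.1 kcal/mol, about the same; the bromo member, 16.5 kcal/mol, and the chloro member, 16.6 kcal/mol, and the methoxy member, 16.8 kcal/mol, and the fluoro member, 17.3 kcal/mol, about the same. The series spans a range of 4.1 kcal/mol between the lowest and the highest value of the barrier in electronic energy above the separated molecules at ωB97M-V/def2-TZVP//B3LYP-D3(BJ)/def2-SVP in the gas phase in the series. Beside it the calculation places a range of 4.7 kcal/mol between the lowest and the highest value of the barrier in electronic energy above the separated molecules at B3LYP-D3(BJ)/def2-SVP in the gas phase in the series.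

Now step inside the saddle point. Fix two terms as you go in: by bond order is meant the Wiberg bond order in the IAO basis, by charge the IAO charge, at B3LYP-D3(BJ)/def2-SVP. Where on the path do the members stand at that point? The transition state is early in all ten members. Which of the two new bonds has come further? Try a few groups of different kinds. C1-C2 has made 48% of its change in bond order at the transition state of the methylsulfonyl member, and C7-C9 has made 18% of its change in bond order. C1-C2 has made 51% of its change in bond order at the transition state of the methoxy member, and C7-C9 has made 17% of its change in bond order. Ask the same of the bromo group: at the transition state of the bromo member, C1-C2 is further along than C7-C9. And the distance between C7 and C9? With a halogen on C8, the optimised structures have C7-C9 measuring 2.64 Å at the transition state of the chloro member, C7-C9 measuring 2.72 Å at the transition state of the fluoro member and C7-C9 measuring 2.62 Å at the transition state of the bromo member.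

Next, one atom. C7 is the neighbour of C8 that takes a new bond. What charge does it bear in each case? Begin with carbon on C8: the optimised structures carry C7 with a charge of -0.27 e at the transition state of the cyclopropyl member, C7 with a charge of -0.26 e at the transition state of the ethyl member and C7 with a charge of -0.26 e at the transition state of the methyl member. The fourth group of that kind has C7 with a charge of -0.24 e at the transition state of the trifluoromethyl member. With oxygen on C8 you find C7 with a charge of -0.29 e at the transition state of the acetoxy member and C7 with a charge of -0.34 e at the transition state of the methoxy member. With sulfur there you find C7 with a charge of -0.24 e at the transition state of the methylsulfonyl member. With a halogen there the structures carry C7 with a charge of -0.27 e at the transition state of the chloro member, C7 with a charge of -0.31 e at the transition state of the fluoro member and C7 with a charge of -0.26 e at the transition state of the bromo member. Does the charge on C7 go along with the barrier here?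

Among the ten members, in fifteen of the sixteen pairs that differ in both, the lower barrier in electronic energy above the separated molecules at ωB97M-V/def2-TZVP//B3LYP-D3(BJ)/def2-SVP in the gas phase goes with the less negative charge on C7 at the transition state, in the other one with the more negative; in thirteen further pairs the barrier differs though that charge does not.

Now the reaction energies, sorted as before. Take the groups joined through carbon, where the calculation arrives at a reaction energy of -50.1 kcal/mol in electronic energy between the separate, relaxed molecules of the two sides at ωB97M-V/def2-TZVP//B3LYP-D3(BJ)/def2-SVP in the gas phase for the cyclopropyl member and a reaction energy of -50.0 kcal/mol in electronic energy between the separate, relaxed molecules of the two sides at ωB97M-V/def2-TZVP//B3LYP-D3(BJ)/def2-SVP in the gas phase for the ethyl member. Beside them stand a reaction energy of -49.7 kcal/mol in electronic energy between the separate, relaxed molecules of the two sides at ωB97M-V/def2-TZVP//B3LYP-D3(BJ)/def2-SVP in the gas phase for the methyl member and a reaction energy of -51.9 kcal/mol in electronic energy between the separate, relaxed molecules of the two sides at ωB97M-V/def2-TZVP//B3LYP-D3(BJ)/def2-SVP in the gas phase for the trifluoromethyl member. Oxygen on C8 goes with a reaction energy of -51.9 kcal/mol in electronic energy between the separate, relaxed molecules of the two sides at ωB97M-V/def2-TZVP//B3LYP-D3(BJ)/def2-SVP in the gas phase for the acetoxy member. The other oxygen group comes out at a reaction energy of -49.2 kcal/mol in electronic energy between the separate, relaxed molecules of the two sides at ωB97M-V/def2-TZVP//B3LYP-D3(BJ)/def2-SVP in the gas phase for the methoxy member. Sulfur on C8 brings a reaction energy of -53.3 kcal/mol in electronic energy between the separate, relaxed molecules of the two sides at ωB97M-V/def2-TZVP//B3LYP-D3(BJ)/def2-SVP in the gas phase for the methylsulfonyl member. Chlorine on C8 goes with a reaction energy of -49.8 kcal/mol in electronic energy between the separate, relaxed molecules of the two sides at ωB97M-V/def2-TZVP//B3LYP-D3(BJ)/def2-SVP in the gas phase for the chloro member. Fluorine there goes with a reaction energy of -48.7 kcal/mol in electronic energy between the separate, relaxed molecules of the two sides at ωB97M-V/def2-TZVP//B3LYP-D3(BJ)/def2-SVP in the gas phase for the fluoro member. Bromine there goes with a reaction energy of -49.9 kcal/mol in electronic energy between the separate, relaxed molecules of the two sides at ωB97M-V/def2-TZVP//B3LYP-D3(BJ)/def2-SVP in the gas phase for the bromo member. Does the reaction energy go along with the barrier here?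

Among the ten members, in every pair that differs in both, the lower barrier in electronic energy above the separated molecules at ωB97M-V/def2-TZVP//B3LYP-D3(BJ)/def2-SVP in the gas phase goes with the lower reaction energy between the separate, relaxed molecules of the two sides; in ten further pairs the barrier differs though the reaction energy does not.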